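Which bonds have to be made and broken in `C[c:8]1o[c:1](C)[cH:5][cH:4]1.C[C:3](C1CC1)=[S:7]>>C[C@@:8]12O[C@@:1](C)([CH:5]=[CH:4]1)[S:7][C@@:3]2(C)C1CC1`?

Two bonds have to be made, C8-C3 and C1-S7, and none of the drawn bonds is broken outright. The step drawn here, read from left to right, is a hetero-Diels-Alder reaction of a diene with a thiocarbonyl compound. The diene is a furan ring: C8 and C1 flank the ring oxygen and each bears a methyl group, while C4 and C5 each bear one hydrogen. The partner is a thioketone, with C3 doubly bonded to S7 and bearing a methyl group and a cyclopropyl group. C8-C3 joins one end of the diene to the carbon of the thioketone, and C1-S7 joins the other end to its sulfur. C3-S7 drops to a single bond, C8-C4 and C5-C1 each drop to a single bond, and C4-C5 rises to a double bond. The product is bicyclic: its ring oxygen bridges C8 and C1 across a six-membered ring of C8, C4, C5, C1, S7 and C3. In that product, C3 is bonded to S7, C8, its methyl group and its cyclopropyl group, while C1 is bonded to S7, the oxygen, C5 and its methyl group. C8, C1 and C3 are drawn as stereocentres.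

One set of geometries, optimised at B3LYP-D3(BJ)/def2-SVP, serves both levels; the energies are electronic, in the gas phase; a reaction energy is the difference between the separate, relaxed molecules of the two sides. From B3LYP-D3(BJ)/def2-SVP to ωB97M-V/def2-TZVP this step's reaction energy goes from -4.1 kcal/mol to -9.3 kcal/mol: a shift of -5.2 kcal/mol. Over 160 counted steps of this class, the same change of level shifts the reaction energy by -3.8 kcal/mol in the median, by -5.9 kcal/mol to -1.6 kcal/mol in eight of ten; among those counted, this step lies inside that span. With a further step of this class in hand, its reaction energy at B3LYP-D3(BJ)/def2-SVP less 3.8 kcal/mol stands for the one at ωB97M-V/def2-TZVP, give or take 2.2 kcal/mol, as far as that span reaches from the median; such a margin covers the move from one level to the other and says nothing of the error left at the second; in this class the margin exceeds half of the median shift (2.2 kcal/mol against 3.8 kcal/mol): eight of ten counted steps shift the same way, by anything from -5.9 kcal/mol to -1.6 kcal/mol, so the rule gives the direction rather than the size. This step by the rule: -4.1 kcal/mol less 3.8 kcal/mol comes to -7.9 kcal/mol, against -9.3 kcal/mol at ωB97M-V/def2-TZVP; the two values lie 1.4 kcal/mol apart, inside the margin; without the median shift the two values lie 5.2 kcal/mol apart.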